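`CC[N:7]=[N+:1]=[N-:8].c1cc(C[C:6]#[CH:5])co1>>CC[n:7]1[n:1][n:8][c:6](Cc2ccoc2)[cH:5]1`

`CC[N:7]=[N+:1]=[N-:8].FC(F)(F)OC[C:6]#[CH:5]>>CC[n:7]1[n:1][n:8][c:6](COC(F)(F)F)[cH:5]1`

As drawn, from left to right, either reaction is a 1,3-dipolar cycloaddition of an azide to an alkyne.

The one change from the 3-furyl member to the trifluoromethoxy member is the group on the methylene carbon of the alkyne. Everything else is shared. Ethyl azide is the partner in both reactions: an ethyl group on N7, then the chain N7, N1, N8, with a formal plus charge on N1 and a formal minus charge on N8. The other molecule is a terminal alkyne: C5 carries a hydrogen and C6 carries the methylene. In the 3-furyl member that methylene is bonded to a carbon of a furan, a five-membered ring with one oxygen. In the trifluoromethoxy member it is bonded to an oxygen that carries a carbon with three fluorines. In both members two new bonds form, N7-C5 and N8-C6, and no bond breaks as drawn. C5-C6, a triple bond in the alkyne, and N7-N1, a double bond in the azide, each drop to a ring bond. C6 is a reacting atom, the methylene is next to it, and the changed group stands one atom beyond that methylene. Each product is a triazole, a five-membered ring of N7, N1, N8, C6 and C5, with the ethyl group on N7, a hydrogen on C5 and the methylene with its group on C6.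

Which barrier is the lower is said only for gaps over 1.0 kcal/mol; every barrier below is an electronic energy in the gas phase; either member's barrier starts from the separated molecules; both levels are asked on one set of geometries, optimised at B3LYP-D3(BJ)/def2-SVP.

At B3LYP-D3(BJ)/def2-SVP the barrier is 13.8 kcal/mol for the 3-furyl member and 11.1 kcal/mol for the trifluoromethoxy member; between the two lies a gap of 2.7 kcal/mol, the trifluoromethoxy member being the lower.

At B3LYP-D3(BJ)/def2-TZVP the calculation gives 17.5 kcal/mol for the 3-furyl member and 14.8 kcal/mol for the trifluoromethoxy member, a gap of 2.7 kcal/mol with the trifluoromethoxy member as the lower.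

The 3-furyl member's barrier moves by +3.7 kcal/mol from B3LYP-D3(BJ)/def2-SVP to B3LYP-D3(BJ)/def2-TZVP, the trifluoromethoxy member's by +3.7 kcal/mol: taken as the trifluoromethoxy member's barrier less the 3-furyl member's, the gap is -2.7 kcal/mol before the change and after, no move to the tenth.

With 420 pairs of 327 reactions of this class counted, a single barrier moves by a median of 3.9 kcal/mol, the gap of a pair by a median of 0.3 kcal/mol, signs left aside; eight of ten gaps keep within 0.7 kcal/mol; the order that is called at B3LYP-D3(BJ)/def2-SVP, in 226 pairs, stands at B3LYP-D3(BJ)/def2-TZVP in 183, is turned round in 1 and is too close to call in 42; this pair is among those counted.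

Where a further pair of the class comes in, the estimate of the gap at B3LYP-D3(BJ)/def2-TZVP is the gap at B3LYP-D3(BJ)/def2-SVP, to within 0.7 kcal/mol in eight cases of ten; the barriers themselves move at least twice as far: 3.9 kcal/mol in the median against 0.3 kcal/mol; how true either level is lies outside these numbers.

This pair's own move of the gap, 0.0 kcal/mol, lies within the 0.7 kcal/mol of eight in ten; the order of the two holds, with the trifluoromethoxy member the lower at B3LYP-D3(BJ)/def2-SVP as at B3LYP-D3(BJ)/def2-TZVP.

How often such an estimate holds was counted on some computed cases of the class; for further cases it may hold less often.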